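`C/[N+:2]([O-:8])=[CH:4]/C1CC1.C[C:3]#[C:7]CC#N`

Start with the ring of five reacting atoms at the saddle point, N2, O8, C3, C7 and C4, and look at the step that contains them: `C/[N+:2]([O-:8])=[CH:4]/C1CC1.C[C:3]#[C:7]CC#N>>C[N:2]1[O:8][C:3](C)=[C:7](CC#N)[C@H:4]1C1CC1`. As drawn, from left to right, this step is a 1,3-dipolar cycloaddition of a nitrone to an alkyne.

What can you read off the left side? N2 carries a methyl group and a formal positive charge, O8 carries a formal negative charge, and C4 is double-bonded to N2 and bears the cyclopropyl group. In the other molecule, C3 and C7 share a triple bond. C3 bears a methyl group, and C7 bears a methylene group that ends in the cyano group.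

Which bonds are new on the right? Two bonds form: C4-C7 and O8-C3. C4-N2 drops to a single bond, and C7-C3 is a double bond in the drawn product.

Where does the calculation stand? The saddle point and the minima on both sides were optimised at B3LYP-D3(BJ)/def2-SVP, and every other level here is a single point on those geometries. So you have two open questions. How high is the barrier at each level, and what is the reaction energy at each?

Begin at home. For the energies that come now, unless something else is named, barriers are counted from the separated molecules and given in electronic energy, in the gas phase, at B3LYP-D3(BJ)/def2-SVP. Your starting figure is a 6.6 kcal/mol barrier at B3LYP-D3(BJ)/def2-SVP in the gas phase, in electronic energy, above the separated molecules. For the step as a whole, this level gives a reaction energy of -51.8 kcal/mol at B3LYP-D3(BJ)/def2-SVP in the gas phase, in electronic energy, between the separate, relaxed molecules of the two sides.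

What happens if you keep the basis set and change the level? The calculation then gives a 16.8 kcal/mol barrier at B3LYP/def2-SVP//B3LYP-D3(BJ)/def2-SVP in the gas phase, in electronic energy, above the separated molecules. In electronic energy in the gas phase, the change from B3LYP-D3(BJ)/def2-SVP to B3LYP/def2-SVP//B3LYP-D3(BJ)/def2-SVP raises the barrier, counted from the separated molecules, by 10.2 kcal/mol. Across the whole step, you now have a reaction energy of -42.4 kcal/mol at B3LYP/def2-SVP//B3LYP-D3(BJ)/def2-SVP in the gas phase, in electronic energy, between the separate, relaxed molecules of the two sides.

Now leave that basis set behind. What does the next level give? Here you find a 10.3 kcal/mol barrier at PBE0-D3(BJ)/def2-TZVP//B3LYP-D3(BJ)/def2-SVP in the gas phase, in electronic energy, above the separated molecules. In electronic energy in the gas phase, the change from B3LYP-D3(BJ)/def2-SVP to PBE0-D3(BJ)/def2-TZVP//B3LYP-D3(BJ)/def2-SVP raises the barrier, counted from the separated molecules, by 3.7 kcal/mol. The step as a whole has a reaction energy of -52.4 kcal/mol at PBE0-D3(BJ)/def2-TZVP//B3LYP-D3(BJ)/def2-SVP in the gas phase, in electronic energy, between the separate, relaxed molecules of the two sides.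

One level remains. What is its barrier? On the same geometries, you arrive at an 11.1 kcal/mol barrier at ωB97M-V/def2-TZVP//B3LYP-D3(BJ)/def2-SVP in the gas phase, in electronic energy, above the separated molecules. In electronic energy in the gas phase, the change from B3LYP-D3(BJ)/def2-SVP to ωB97M-V/def2-TZVP//B3LYP-D3(BJ)/def2-SVP raises the barrier, counted from the separated molecules, by 4.5 kcal/mol. For the whole step, your last figure is a reaction energy of -52.8 kcal/mol at ωB97M-V/def2-TZVP//B3LYP-D3(BJ)/def2-SVP in the gas phase, in electronic energy, between the separate, relaxed molecules of the two sides.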